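`CC/[N:8]=[C:2](\C(C)C)[N:1](C)[C:4](C)=O>>CC[N:8](/[C:2](C(C)C)=[N:1]/C)[C:4](C)=O`

`CC/[N:8]=[CH:2]/[N:1](C)[C:4](C)=O>>CC[N:8](/[CH:2]=[N:1]/C)[C:4](C)=O`

Read from left to right, both reactions drawn here are of one class: each is a 1,3-shift of an acyl group between the two nitrogens of an amidine.

In both reactions the skeleton is the same: a central carbon, C2, joined to two nitrogens, N1 and N8. N1 carries a methyl group and an acetyl group, whose carbonyl carbon is C4. N8 carries an ethyl group and is drawn with a double bond to C2. Each reactant is an amidine acylated on N1. The bond changes are common to the isopropyl member and the hydrogen member: C4-N8 forms and C4-N1 breaks. In the drawing, N1-C2 rises to a double bond and C2-N8 drops to a single bond. The acetyl group keeps its carbonyl oxygen and its own methyl group on C4. The one group that differs stands on C2: an isopropyl group in the isopropyl member, a hydrogen atom in the hydrogen member. Neither C4-N8 nor C4-N1 involves C2; the group sits on the atom next to N1 and N8. Each product is an amidine acylated on N8, with the ethyl group and the acetyl group on N8 and the methyl group on N1, which is now doubly bonded to C2.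

The geometries come from the gas phase for both media; all barriers here are electronic energies from one level, B3LYP-D3(BJ)/def2-SVP; two barriers that lie 1.0 kcal/mol or less apart count as too close to call; the zero of both barriers is the reactant at its lowest located minimum. In the gas phase, the isopropyl member has a barrier of 28.5 kcal/mol and the hydrogen member one of 40.8 kcal/mol: the isopropyl member has the lower one, by 12.3 kcal/mol. In a conductor-like polarizable continuum model of toluene one finds a barrier of 26.5 kcal/mol for the isopropyl member and of 39.8 kcal/mol for the hydrogen member; between the two lies a gap of 13.3 kcal/mol, the isopropyl member being the lower. From the gas phase to the conductor-like model of toluene the isopropyl member's barrier moves by -2.0 kcal/mol and the hydrogen member's by -1.0 kcal/mol; with its sign, as the hydrogen member's barrier less the isopropyl member's, the gap reads +12.3 kcal/mol and then +13.3 kcal/mol: a move of 1.0 kcal/mol. Over 71 counted pairs, made of 64 reactions of this class, 1.1 kcal/mol is the median size of a barrier's move and 0.7 kcal/mol that of a gap's; eight of ten gaps move by 1.0 kcal/mol or less; of the 50 pairs whose gap is called in the gas phase, the order is kept in the conductor-like model of toluene by 42, turned round by none and too close to call for 8; the count holds this pair too. With a further pair of the class in view, the gap in the conductor-like model of toluene is estimated as the gap in the gas phase, plus or minus 1.0 kcal/mol in eight cases of ten; a barrier by itself moves by 1.1 kcal/mol in the median, more than a gap (0.7 kcal/mol) but less than twice as far; what is counted is how the change of medium carries through a pair, not the error of the continuum model. This pair's gap moves by 1.0 kcal/mol, within the 1.0 kcal/mol that eight of ten keep; and the order stands: the lower barrier is the isopropyl member's in the gas phase and in the conductor-like model of toluene.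

How often such an estimate holds was counted on some computed cases of the class; for further cases it may hold less often.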